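On seeing the two structures, the forecaster thought of an intramolecular substitution at a saturated carbon. Let us put them on the board: the reactant `N[C:4]1=[NH+:1][N-:5]C[CH2:8][O:9]1` and the product `N[C:4](=[O:9])[NH:1][N:5]1C[CH2:8]1`. The reactant is a six-membered ring with a formal positive charge on N1 and a formal negative charge on the neighbouring N5. The product is drawn neutral, with a three-membered ring hanging on N1. To get from one to the other, C8-N5 forms and C8-O9 breaks, while O9 stays on C4.

Now the reasoning toward the barrier. The forecaster reasoned that N5 should be a strong nucleophile, somewhat tempered by the positive charge next to it. It reasoned that closing so small a ring would cost something against an ordinary substitution. The forecaster argued that O9 should leave readily, since C4 could take up the oxygen lone pair as the carbon-oxygen bond stretches, and that the positive charge on N1 would be quenched along the way. From this push and pull it expected a barrier well under that of an ordinary alkoxide displacement.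

Then the look of the saddle point. The forecaster expected the cancelling of the two formal charges to be a large driving force in the gas phase. It reasoned that so strong a drive should put the transition state early, that the breaking bond would be stretched only a little, and that the new bond would still be long.

We turn to the calculation and begin with geometry. At the start the optimised ring has a C8-O9 distance of 1.44 Å at the reactant end of the path. At the saddle point we find a C8-O9 distance of 2.03 Å at the transition state. On this length, the forecast of 1.95 Å for C8-O9 is 0.08 Å shorter than the calculated value and counts as a hit. The other bond to ask about is the one that closes the small ring, and the same structure shows a C8-N5 distance of 2.22 Å. The forecast of 2.10 Å for C8-N5 is 0.12 Å shorter than the calculated value and counts as a hit. Once the ring is closed we have a C8-N5 distance of 1.46 Å at the product end of the path. The saddle point carries a single imaginary frequency of 435i cm-1, and C8-O9 makes up 77% of the stretching of the two forming and breaking bonds in the imaginary mode.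

How high is the climb? A word on conventions before the energies: what follows is electronic energy at ωB97M-V/def2-TZVP on geometries from B3LYP-D3(BJ)/def2-SVP in the gas phase wherever nothing else is named, with each barrier counted from the minimum at the reactant end of the path. The end point gives a reaction energy in electronic energy between the minima at the two ends of the path at ωB97M-V/def2-TZVP//B3LYP-D3(BJ)/def2-SVP in the gas phase that comes to -27.3 kcal/mol. One other functional on the same geometries yields a barrier of 34.3 kcal/mol in electronic energy above the minimum at the reactant end of the path at M06-2X/def2-TZVP//B3LYP-D3(BJ)/def2-SVP in the gas phase. Our reference calculation has a barrier of 30.3 kcal/mol in electronic energy above the minimum at the reactant end of the path at ωB97M-V/def2-TZVP//B3LYP-D3(BJ)/def2-SVP in the gas phase. As for the height, the blind forecast of 14.0 kcal/mol for the barrier in electronic energy above the minimum at the reactant end of the path at ωB97M-V/def2-TZVP//B3LYP-D3(BJ)/def2-SVP in the gas phase lies 16.3 kcal/mol under the calculated value.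

What remains is where on the way the saddle point sits, and for that we need bond orders. Let us note that the bond orders are of Wiberg's kind, in the IAO basis and the charges are IAO charges, at B3LYP-D3(BJ)/def2-SVP. The computed structure has C8-O9 with a bond order of 0.38 at the transition state and C8-N5 with a bond order of 0.40. In terms of progress, C8-O9 stands at 59% of its change in bond order, while C8-N5 stands at 39% of its change in bond order. We also write down that on average the two forming and breaking bonds stand at 49% of their change in bond order. Regarding the position, the blind forecast that the transition state would be early does not hold: the saddle point is central.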